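The bonds to be made in `CC(=O)[N-:2][N+:9](C)=[CH2:6].N#CC[CH:5]=[CH2:8]>>CC(=O)[N:2]1[N:9](C)[CH2:6][CH2:8][C@@H:5]1CC#N` are C6-C8 and N2-C5. The step drawn here, read from left to right, is a 1,3-dipolar cycloaddition of an azomethine imine to an alkene. The azomethine imine `[CH2:6]=[N+:9](C)[N-:2]C(C)=O` offers the chain N2, N9, C6. N2 bears the formal negative charge and an acetyl group. N9 bears the formal positive charge and a methyl group, and it is double-bonded to C6, a methylene carbon. The alkene `[CH2:8]=[CH:5]CC#N` has a terminal methylene carbon, C8, double-bonded to C5, and C5 carries one hydrogen and the cyanomethyl group. The new bond C6-C8 joins the two methylene carbons, and the new bond N2-C5 joins the acetylated nitrogen to the carbon with the cyanomethyl group. No pair of atoms parts in this step: C6-N9 drops to a single bond, and C8-C5 drops to a single bond. The product `CC(=O)[N:2]1[C@@H:5](CC#N)[CH2:8][CH2:6][N:9]1C` is one neutral molecule, with a saturated ring of five atoms: two adjacent nitrogens and three carbons. The formal charges on N2 and N9 are gone. C5 is a stereocentre in the product, drawn in a single configuration. Electronic energies in the gas phase are used throughout; only the level of the energy changes: the geometries are those of B3LYP-D3(BJ)/def2-SVP; by reaction energy is meant the difference between the separate, relaxed molecules of the two sides. For this step the calculation gives a reaction energy of -49.8 kcal/mol at M06-2X/def2-TZVP and of -52.2 kcal/mol at ωB97M-V/def2-TZVP; that is a shift of -2.4 kcal/mol. For this class (238 counted steps), shifts run from -3.4 kcal/mol to -2.3 kcal/mol in eight cases of ten, with a median of -2.9 kcal/mol; this step, one of those counted, lies inside that span. With a further step of this class in hand, the estimate of the reaction energy at ωB97M-V/def2-TZVP is the value at M06-2X/def2-TZVP less 2.9 kcal/mol, give or take 0.6 kcal/mol, as far as that span reaches from the median; that margin is on the change of level alone. On this step: -49.8 kcal/mol less 2.9 kcal/mol gives -52.7 kcal/mol; the calculation at ωB97M-V/def2-TZVP has -52.2 kcal/mol; the difference, 0.5 kcal/mol, is inside the margin.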